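Bonds to sort out in `[O:3]=[CH2:1].O=[CH:4]/[CH:5]=N\O>>O=[CH:4][O:3][CH2:1]/[CH:5]=N\O`: C1-C5 and C4-O3 to make, C4-C5 to break. The bonds that change in this step: a carbon-carbon bond forms, a carbon-oxygen bond forms, a carbon-carbon bond breaks and a carbon-oxygen double bond becomes a single bond; the members of its class, steps that start from two molecules, drawn from a public data set and recomputed here, share this pattern. Membership goes by the changing bonds and by which of them share an atom, not by what else the molecules bear; the largest member has 10 non-hydrogen atoms. Two small molecules go in. The one with C1 and O3 is formaldehyde: C1 carries two hydrogens and a double bond to O3, and O3 carries nothing else. The partner is the mono-oxime of glyoxal, a two-carbon chain. C4 is its aldehyde carbon, with one hydrogen and a double bond to an unlabelled oxygen. C5 is its oxime carbon, with one hydrogen and a double bond to nitrogen, and that nitrogen bears a hydroxyl group. C4 and C5 are joined by a single bond, and that is the bond to go. Each of the two carbons takes one end of formaldehyde: C5 bonds to C1, C4 bonds to O3, and C1-O3 drops to a single bond. At the saddle point the reacting atoms C1, O3, C4 and C5 form a ring of four atoms. The product is a formate ester: C4 is now a formyl carbon bearing O3, C1 is a methylene group between O3 and C5, and C5 bears C1 in place of C4. On geometries from B3LYP-D3(BJ)/def2-SVP throughout: electronic energies in the gas phase, with barriers from the separated molecules. Between B3LYP/def2-SVP and B3LYP-D3(BJ)/def2-SVP this step's barrier moves by -3.5 kcal/mol: from 48.0 kcal/mol to 44.5 kcal/mol. Over 73 steps of the class, computed alike, that change has a median of -5.4 kcal/mol; its middle eight tenths run from -7.3 kcal/mol to -4.3 kcal/mol: this step lies over the upper end of that span. The barrier at B3LYP-D3(BJ)/def2-SVP of a next step computed alike is estimated by its barrier at B3LYP/def2-SVP with the class's median added, give or take 1.9 kcal/mol: the sum lay that near in eight of ten or more of the steps counted. Left as it stands, this step's 48.0 kcal/mol at B3LYP/def2-SVP lies 3.5 kcal/mol from its barrier at B3LYP-D3(BJ)/def2-SVP; the sum with the median, 42.6 kcal/mol, is 1.9 kcal/mol off, within the allowance; the allowance is the longer of the span's two sides from the median, so a step beyond the end nearer the median can still lie within the allowance. This step is itself among the 73 steps counted.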